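The one bond to be made in `C[C:5](=[CH2:9])[N-:2][N+:7]#[C:6]c1cccc(F)c1>>C[C:5]1=[N:2][N:7]=[C:6](c2cccc(F)c2)[CH2:9]1` is C6-C9, and no bond has to be broken. C9 is the methylene end of the vinyl unit, C5 carries the methyl group, and C6 is the carbon that bears the fluorophenyl ring. Five atoms make up the open chain from C9 through C5, N2 and N7 to C6, so the new bond closes a five-membered ring. The other drawn changes lie along that chain. N2-C5 rises to a double bond. C5-C9 drops to a single bond. C6-N7, drawn triple on the left, stands double in the ring. The formal charges on N2 and N7 are gone in the product. The step drawn here, read from left to right, is a 1,5-electrocyclisation of an N-vinyl nitrile imine.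

The saddle point of this closure and the minima on both sides were optimised at B3LYP-D3(BJ)/def2-SVP in the gas phase; every other level here is a single point on those structures. How high is the barrier to closing C6-C9, and how far does that number differ from one level to the next? How far does the reaction energy differ? Read every energy as electronic energy at B3LYP-D3(BJ)/def2-SVP in the gas phase unless the sentence names something else, and every barrier as measured from the reactant at its lowest located minimum.

For the closure of the ring, the calculation gives a 17.2 kcal/mol barrier at B3LYP-D3(BJ)/def2-SVP in the gas phase, in electronic energy, above the reactant at its lowest located minimum. Taking the single points one functional after another, the first yields a 16.2 kcal/mol barrier at B3LYP/6-31G(d)//B3LYP-D3(BJ)/def2-SVP in the gas phase, in electronic energy, above the reactant at its lowest located minimum. The second comes to a 17.3 kcal/mol barrier at PBE0-D3(BJ)/def2-SVP//B3LYP-D3(BJ)/def2-SVP in the gas phase, in electronic energy, above the reactant at its lowest located minimum. The third returns an 18.5 kcal/mol barrier at M06-2X/def2-TZVP//B3LYP-D3(BJ)/def2-SVP in the gas phase, in electronic energy, above the reactant at its lowest located minimum.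

Now the product side. With the ring of `CC1=NN=C(c2cccc(F)c2)C1` formed, the geometry's own level gives a reaction energy of -40.7 kcal/mol at B3LYP-D3(BJ)/def2-SVP in the gas phase, in electronic energy, between the reactant and the product, each at its lowest located minimum. The first single point yields a reaction energy of -43.6 kcal/mol at B3LYP/6-31G(d)//B3LYP-D3(BJ)/def2-SVP in the gas phase, in electronic energy, between the reactant and the product, each at its lowest located minimum. The second comes to a reaction energy of -45.6 kcal/mol at PBE0-D3(BJ)/def2-SVP//B3LYP-D3(BJ)/def2-SVP in the gas phase, in electronic energy, between the reactant and the product, each at its lowest located minimum. The third returns a reaction energy of -45.8 kcal/mol at M06-2X/def2-TZVP//B3LYP-D3(BJ)/def2-SVP in the gas phase, in electronic energy, between the reactant and the product, each at its lowest located minimum.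

Now the shifts of the barrier, in the same order. From B3LYP-D3(BJ)/def2-SVP to B3LYP/6-31G(d)//B3LYP-D3(BJ)/def2-SVP the barrier, counted from the reactant at its lowest located minimum, moves by 1.0 kcal/mol, which counts as about the same; both barriers are in electronic energy in the gas phase. For the second single point, from B3LYP-D3(BJ)/def2-SVP to PBE0-D3(BJ)/def2-SVP//B3LYP-D3(BJ)/def2-SVP the barrier, counted from the reactant at its lowest located minimum, moves by 0.1 kcal/mol, which counts as about the same; both barriers are in electronic energy in the gas phase. For the third, from B3LYP-D3(BJ)/def2-SVP to M06-2X/def2-TZVP//B3LYP-D3(BJ)/def2-SVP the barrier, counted from the reactant at its lowest located minimum, rises by 1.3 kcal/mol; both barriers are in electronic energy in the gas phase.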